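The fluoro member: `o1[cH:4][cH:9][cH:2][cH:7]1.COC(=O)[C:3](F)=[CH2:8]>>COC(=O)[C@@:3]1(F)[C@H:7]2O[C@H:4]([CH:9]=[CH:2]2)[CH2:8]1`

The bromo member: `o1[cH:4][cH:9][cH:2][cH:7]1.COC(=O)[C:3](Br)=[CH2:8]>>COC(=O)[C@@:3]1(Br)[C@H:7]2O[C@H:4]([CH:9]=[CH:2]2)[CH2:8]1`

The two reactions drawn here belong to one class: read from left to right, each is a Diels-Alder reaction.

What stays the same in both: the diene is furan, a five-membered ring of one oxygen and four carbons, running C4, C9, C2, C7 from the oxygen round to the oxygen again. The dienophile in each is a methyl acrylate with an extra group on its inner alkene carbon: a methylene end, C8, is double-bonded to C3, and C3 carries the methyl ester group. Two new bonds in both reactions: C4-C8 forms and C7-C3 forms. No bond breaks. C8-C3 drops to a single bond, C4-C9 and C2-C7 each drop to a single bond, and C9-C2 rises to a double bond. The one changed group is the halogen on C3: fluorine in the fluoro member, bromine in the bromo member. It sits directly on a reacting atom, the dienophile end of the new C7-C3 bond. Each product is a six-membered carbon ring, C3, C8, C4, C9, C2, C7, with the oxygen bridging C4 and C7. In it, C3 holds four groups: the halogen, the ester group, C8 and C7.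

Either member's barrier starts from the separated molecules; no structure is optimised anew for either level: the geometries are those of B3LYP-D3(BJ)/def2-SVP; electronic energy and the gas phase apply to every barrier here; at 1.0 kcal/mol or less a gap counts as too close to call.

At B3LYP-D3(BJ)/def2-SVP the calculation gives 16.3 kcal/mol for the fluoro member and 14.3 kcal/mol for the bromo member, a gap of 2.0 kcal/mol with the bromo member as the lower.

For the fluoro member the barrier at B3LYP-D3(BJ)/def2-TZVP is 20.2 kcal/mol, for the bromo member it is 17.8 kcal/mol: the two lie 2.4 kcal/mol apart, and the bromo member has the lower barrier.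

With the change of level the fluoro member's barrier moves by +3.9 kcal/mol and the bromo member's by +3.5 kcal/mol; the gap between the two, counted as the bromo member's barrier less the fluoro member's, changes from -2.0 kcal/mol to -2.4 kcal/mol, by 0.4 kcal/mol.

Among 3,505 counted pairs that 3,749 reactions of the class form, 4.1 kcal/mol is the median size of a barrier's move and 0.3 kcal/mol that of a gap's; eight of ten gaps move by 0.7 kcal/mol or less; where the gap is called at B3LYP-D3(BJ)/def2-SVP, in 2,051 pairs, the order holds at B3LYP-D3(BJ)/def2-TZVP in 1,809, turns in 2 and is too close to call in 240; the count takes in this pair too.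

When a further pair of the class is taken up, what the gap is at B3LYP-D3(BJ)/def2-SVP serves as the estimate at B3LYP-D3(BJ)/def2-TZVP, and eight of ten stay within 0.7 kcal/mol of that; against a gap's 0.3 kcal/mol, a barrier's own median move is 4.1 kcal/mol: twice as much or more; the 0.7 kcal/mol comes from the spread of the gaps' moves and says nothing of the error of either level.

This pair's own move of the gap, 0.4 kcal/mol, lies within the 0.7 kcal/mol that covers eight cases of ten; the order of the two holds, with the bromo member the lower at B3LYP-D3(BJ)/def2-SVP as at B3LYP-D3(BJ)/def2-TZVP.

How often such an estimate holds was counted on some computed cases of the class; for further cases it may hold less often.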